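This case is one of radical addition, and the forecast for it was made from the drawings alone. The forecaster could see the structures, the bonds that change and the question asked. It could see no number of the calculation. The step, with labels on the reacting atoms, is `[C@H](C(=O)N1[C@@H]2CCCC[C@H]2C[C@H]1C(O)=O)(C)[S:3][CH:5]CCc1ccccc1.O(C)C(=O)[CH:4]=[CH2:2]>>[C@@H]1(N([C@@H]2CCCC[C@H]2C1)C([C@H]([S:3][C@@H:5]([CH2:2][CH:4]C(=O)OC)CCc1ccccc1)C)=O)C(O)=O`.

The change drawn is an addition of a carbon radical to an alkene that carries an acceptor group.

In the substrate the unpaired electron sits on C5, which carries S3 and a chain ending in a phenyl ring. S3 joins C5 to a carbon that bears a methyl group and an amide carbonyl. In the methyl acrylate C2 is the unsubstituted terminal carbon of the double bond, and C4 bears the ester group. C5-C2 forms, C2-C4 turns into a single bond, and the product has its unpaired electron on C4.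

The forecaster reasoned that overlap of a lone pair on S3 with the singly occupied orbital would stabilise the radical at C5. That stabilisation should make the radical less reactive and raise the barrier. It reasoned that the same overlap would make the radical nucleophilic, and that polar charge transfer towards the ester group should offset part of the lost reactivity. The forecaster argued that the barrier would gain nothing from the association of the partners, since it would be counted from the bound pair. A moderately positive value should result, somewhat above that for a plain alkyl radical adding to an acrylate. The forecaster expected an early transition state, shifted slightly towards the product by the stabilised radical. It concluded with one figure for the barrier and one for the forming C5-C2 distance.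

Numbers mean gas-phase electronic energy, measured from the two partners' complex.

Behind the energies and coordinates stands OrbMol v2 (a neural network potential).

In the carbon-carbon double bond of the methyl acrylate, the optimised structures show C2-C4 measuring 1.32 Å at the path's reactant end, a C2-C4 distance of 1.36 Å in the transition structure and a C2-C4 distance of 1.48 Å at the path's end. Beside the sulfur, the computation shows S3-C5 at 1.71 Å at the path's start, an S3-C5 distance of 1.74 Å in the transition state and an S3-C5 distance of 1.83 Å at the path's end. The new bond comes next: the product has C5-C2 at 1.54 Å at the end of the path, and the saddle point shows C5-C2 at 2.24 Å at the transition state.

The guess of 2.27 Å for C5-C2 was 0.03 Å too long.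

Turning to the energies, the step has a reaction energy that comes to -20.0 kcal/mol from one end of the path to the other. The transition state carries an 8.2 kcal/mol barrier. A single conformer and arrangement of the partners was followed, and a lower one may exist.

The blind forecast of 9.0 kcal/mol for the barrier came out 0.8 kcal/mol too high. The potential was trained to match ωB97M-V in def2-TZVPD.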